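Question: for the ring closure `C/[CH:5]=[CH:7]/[CH:6]=[CH:2]/Cl.C[CH:9]=[O:4]>>C[C@@H:5]1[CH:7]=[CH:6][C@H:2](Cl)[O:4][C@@H:9]1C`, how high is the barrier, what are the two new bond lengths at the transition state, and where on the path does that transition state stand?

The forecaster could see the drawn structures, the list of bonds that change, the method and the medium. It could see no energy, no distance, no bond order and no charge from the calculation. What anyone can read off the drawing is this. Partner A is `C/[CH:5]=[CH:7]/[CH:6]=[CH:2]/Cl`, which bears C2, C5, C6 and C7, and partner B is `C[CH:9]=[O:4]`, which bears O4 and C9. The chain of partner A runs from C5, which carries a methyl group, through C7 and C6 to C2, which carries the chlorine. In partner B, C9 carries a methyl group and is doubly bonded to O4. C5-C9 forms and C2-O4 forms, so a ring closes. The product ring as drawn has six members, five carbons and one oxygen. C5-C7 drops to a single bond, C6-C2 drops to a single bond, C9-O4 drops to a single bond, and C7-C6 rises to a double bond. The reacting atoms form a ring of six atoms at the transition state, and the approach is endo.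

From these structures the forecaster reasoned that electrons would flow from the four-carbon chain into the carbonyl group. It thought that a plain aldehyde would offer only a high-lying empty orbital. In the forecaster's view, a methyl group and a chlorine should do little to push up the occupied orbital of the chain. The forecaster concluded that the electronic barrier should be high. It reasoned that tying two molecules into one would add an entropic cost to the free energy.

On the geometry, the forecaster argued that the carbonyl carbon would hold the larger share of the accepting orbital. The carbon-carbon bond was therefore expected to develop ahead of the other and to be the shorter of the two. The oxygen was thought to be the less electrophilic end, and the forecaster expected it to trail. It reasoned that the chlorine would feed density onto its carbon and that this would delay the oxygen contact further, but that premise is probably mistaken, as chlorine on balance draws density from its own carbon. The forecaster judged that one advanced bond beside one lagging bond should put the transition state in the middle of the path, so its guess was central.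

Now to the calculation, geometry before energy. At the carbon-carbon end, the optimised saddle point has a C5-C9 distance of 2.01 Å at the transition state. On this distance, the forecast of 2.05 Å for C5-C9 came out 0.04 Å too long, which counts as a hit. At the oxygen end the same structure shows a C2-O4 distance of 2.01 Å. The forecast of 2.45 Å for C2-O4 came out 0.44 Å too long.

How far have the two bonds come? A word on terms is needed here: by bond order is meant the Wiberg bond order in the IAO basis, by charge the IAO charge, at B3LYP-D3(BJ)/def2-SVP. In these terms the bond order of C5-C9 at the transition state, 0.49, is larger than that of C2-O4, 0.36. Counted as progress, C5-C9 stands at 50% of its change in bond order at the transition state, and C2-O4 stands at 33% of its change in bond order. On average the two forming bonds stand at 42% of their change in bond order. As to the place of the saddle point on the path, the blind forecast that the transition state would be central holds: the transition state is central.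

What remains is the height of the climb. For the energies, the level is M06-2X/def2-TZVP//B3LYP-D3(BJ)/def2-SVP in the gas phase and the energies are given in free energy (harmonic, 1 M), unless something else is named; a barrier is counted from the separated molecules. The electronic part can be split between the two molecules: the 27.6 kcal/mol of electronic energy to distort partner A, the 16.2 kcal/mol of electronic energy to distort partner B and the electronic interaction energy of -21.9 kcal/mol between them add up to the barrier of 21.9 kcal/mol in electronic energy above the separated molecules at B3LYP-D3(BJ)/def2-SVP in the gas phase. The ring closure has a reaction energy in free energy (harmonic, 1 M) between the separate, relaxed molecules of the two sides at M06-2X/def2-TZVP//B3LYP-D3(BJ)/def2-SVP in the gas phase that comes to -8.9 kcal/mol. The quantity that the question asks for is a barrier in free energy (harmonic, 1 M) above the separated molecules at M06-2X/def2-TZVP//B3LYP-D3(BJ)/def2-SVP in the gas phase that comes to 40.2 kcal/mol. The blind forecast of 34.0 kcal/mol for the barrier in free energy (harmonic, 1 M) above the separated molecules at M06-2X/def2-TZVP//B3LYP-D3(BJ)/def2-SVP in the gas phase came out 6.2 kcal/mol too low.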